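`O=[N+]([O-])c1ccc([C:1]2=[CH:11][CH2:6][CH:8]=[CH:4][CH2:10]2)cc1>>O=[N+]([O-])c1ccc(-[c:1]2[cH:11][cH:6][cH:8][cH:4][cH:10]2)cc1.[H][H]`

`F[C:1]1=[CH:11][CH2:6][CH:8]=[CH:4][CH2:10]1>>F[c:1]1[cH:11][cH:6][cH:8][cH:4][cH:10]1.[H][H]`

Read from left to right, both reactions drawn here are of one class: each is a loss of dihydrogen from a cyclohexa-1,4-diene to an arene.

The single change between the two structures is the group on C1: the 4-nitrophenyl member carries there a benzene ring with a nitro group para to its point of attachment, and the fluoro member carries a fluorine atom. Each reactant has a six-membered carbon ring, with the atoms in the order C1, C11, C6, C8, C4, C10. C11-C1 and C4-C8 are drawn as double bonds. C6 and C10 are the two methylene carbons, each separating the two double bonds; H6 sits on C6 and H10 on C10.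

In both members, H6-C6 breaks, C10-H10 breaks, and H6-H10 forms. C6-C11, C6-C8, C1-C10 and C10-C4 gain double-bond character in the new arene ring. C11-C1 and C4-C8 are drawn as double bonds in the reactant and as aromatic ring bonds in the product.

C1 bears no hydrogen and takes part in none of the three bonds that form or break. It stands next to C10 and two bonds from C6, by way of C11. In the 4-nitrophenyl member, the nitro group lies further off, on the far side of the attached ring. The changed group stays on C1 in the product. The 4-nitrophenyl member gives dihydrogen and a benzene ring bearing the 4-nitrophenyl group; the fluoro member gives dihydrogen and fluorobenzene.

The level and the medium stay the same throughout: B3LYP-D3(BJ)/def2-SVP, in the gas phase; gaps of 1.0 kcal/mol or less are left uncalled; the two barriers have the same kind of zero: the reactant at its lowest located minimum; the geometries come from B3LYP-D3(BJ)/def2-SVP for both kinds of energy, the harmonic frequencies from the same level; for the free energies every molecule counts as an ideal gas at 1 atm and 298.15 K.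

For the 4-nitrophenyl member the barrier in electronic energy is 46.2 kcal/mol, for the fluoro member it is 50.2 kcal/mol, a gap of 4.0 kcal/mol with the 4-nitrophenyl member as the lower.

In free energy the calculation gives 42.4 kcal/mol for the 4-nitrophenyl member and 46.1 kcal/mol for the fluoro member; the 4-nitrophenyl member's is the lower by 3.7 kcal/mol.

The 4-nitrophenyl member's barrier moves by -3.8 kcal/mol from electronic energy to free energy, the fluoro member's by -4.1 kcal/mol; the fluoro member's barrier less the 4-nitrophenyl member's makes a gap of +4.0 kcal/mol before the change and of +3.7 kcal/mol after, a move of 0.3 kcal/mol.

With 107 pairs of 71 reactions of this class counted, the same change of the kind of energy moves a barrier by 4.0 kcal/mol in the median and a pair's gap by 0.2 kcal/mol, sizes without sign; eight of ten gaps move by 0.7 kcal/mol or less; counted over the 45 pairs whose gap is called in electronic energy: the same order in free energy in 43, the other order in none, too close to call in 2; the count takes in this pair too.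

Should a further pair of this class come up, what the gap is in electronic energy serves as the estimate in free energy, and eight of ten stay within 0.7 kcal/mol of that; the barriers themselves move at least twice as far: 4.0 kcal/mol in the median against 0.2 kcal/mol; the 0.7 kcal/mol comes from the spread of the gaps' moves and says nothing of the error of the harmonic treatment.

The gap of this pair moves by 0.3 kcal/mol, which lies within the 0.7 kcal/mol that covers eight cases of ten; and the order stands: the lower barrier is the 4-nitrophenyl member's in electronic energy and in free energy.

How often such an estimate holds was counted on some computed cases of the class; for further cases it may hold less often.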